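`[H]/N=[C:9](\N)[N:3](O)[C:2](=C)[NH2:6]`

C9-N6 has to form, and N3-C9 and C2-N6 have to break, in `[H]/N=[C:9](\N)[N:3](O)[C:2](=C)[NH2:6]>>N=[C:9](N)[NH2:6].C=[C:2]=[N:3]O`: what barrier does this step have in each of two calculations on one set of geometries, where does it stand among the steps of its class, and what is to be allowed for on a next step of that class?

What changes in this step is this: a carbon-nitrogen bond forms, two carbon-nitrogen bonds break and a carbon-nitrogen single bond becomes a double bond; the class of this step holds steps that start from one molecule, taken from a public data set and computed anew, that share one pattern of such changes with it. Of a structure only the changing bonds, and which of them have an atom in common, decide on membership; 10 non-hydrogen atoms is the largest member's size.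

The reactant is a single open-chain molecule. C9 is a carbon with three nitrogens on it: a doubly bonded imino group, an amino group and N3. N3 is a tertiary nitrogen that bears a hydroxy group beside C9 and C2. C2 is a vinyl carbon that carries a terminal methylene group through a double bond, the amino nitrogen N6, and N3. C9 and N6 share no bond in the reactant. In this step C9-N6 forms, N3-C9 breaks, C2-N6 breaks and N3-C2 rises to a double bond. At the saddle point C9, N3, C2 and N6 make up a ring of four atoms. Two molecules come out of the step. One is a guanidine, in which C9 bears the new bond to N6 and carries two amino groups and the imino group. The other is a ketenimine, in which C2 has double bonds to N3 and to the methylene carbon, and N3 bears the hydroxy group.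

Gas phase, electronic energies, barriers from the minimum at the reactant end of the path; the geometries come from B3LYP-D3(BJ)/def2-SVP. The barrier of this step: 69.7 kcal/mol at B3LYP-D3(BJ)/def2-SVP; 66.4 kcal/mol at ωB97M-V/def2-TZVP; the move, -3.3 kcal/mol. Of its class 162 steps are computed alike: for them that move has a median of +0.1 kcal/mol, and eight of ten lie between -2.4 kcal/mol and +4.5 kcal/mol: this step lies under the lower end of that span. In the median the class hardly moves, by +0.1 kcal/mol: what matters is the allowance; take the barrier at B3LYP-D3(BJ)/def2-SVP of a next step computed alike and add the median of its class; the barrier at ωB97M-V/def2-TZVP should lie within 4.4 kcal/mol of that: it held in eight of ten or more of these steps. If nothing is added, this step's barrier at B3LYP-D3(BJ)/def2-SVP is 3.3 kcal/mol off the one at ωB97M-V/def2-TZVP; with the median added the sum reads 69.8 kcal/mol and misses by 3.4 kcal/mol: within the allowance; here the barrier at B3LYP-D3(BJ)/def2-SVP taken as it is lies nearer than the sum; the allowance is the longer of the span's two sides from the median, so a step beyond the end nearer the median can still lie within the allowance. This step is itself among the 162 steps counted.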